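In `C/[C:4]([CH3:1])=[C:6](\c1ccccc1F)[CH:3]=[O:2]`, C6 bears a fluorophenyl ring and the aldehyde carbon C3, whose oxygen is O2, while C4 bears two methyl groups, one of them the C1 methyl that carries H1. The step as drawn is `C/[C:4]([CH3:1])=[C:6](\c1ccccc1F)[CH:3]=[O:2]>>C[C:4](=[CH2:1])/[C:6](c1ccccc1F)=[CH:3]\[OH:2]`.

As drawn, from left to right, this step is a [1,5] sigmatropic shift of hydrogen from a methyl group, cis to the carbonyl group, to the oxygen of an enone or enal, giving a dienol. The H1-O2 bond forms and the H1-C1 bond breaks; C1-C4 rises to a double bond, C6-C3 rises to a double bond, C4-C6 drops to a single bond and C3-O2 drops to a single bond.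

The forecaster judged a shift from a saturated carbon to a carbonyl oxygen to be demanding. The migrating hydrogen would have to bridge a carbon and an oxygen set far apart in the reactant. The skeleton would also have to fold into a near-planar ring. The hydrogen should then be partly bonded to two atoms in a geometry well removed from linear. The forecaster expected the fluorophenyl ring to do little for the barrier. The aldehyde would have to turn its oxygen toward the methyl group at some rotational cost. The forecaster concluded that the barrier would be a hard one to climb. For the reaction energy, the forecaster reasoned that giving up a carbon-oxygen double bond for a carbon-carbon double bond and an oxygen-hydrogen bond would cost energy. It expected the extended conjugation of the dienol with the aryl ring to recover only part of that cost. It concluded that the step would be endothermic.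

Here the level is ωB97M-V/def2-TZVP//B3LYP-D3(BJ)/def2-SVP in the gas phase, energies are told in electronic energy and a barrier is measured from the reactant at its lowest located minimum, save where something else is named. The calculation finds a 28.7 kcal/mol barrier in electronic energy above the reactant at its lowest located minimum at ωB97M-V/def2-TZVP//B3LYP-D3(BJ)/def2-SVP in the gas phase. The blind forecast of 40.0 kcal/mol for the barrier in electronic energy above the reactant at its lowest located minimum at ωB97M-V/def2-TZVP//B3LYP-D3(BJ)/def2-SVP in the gas phase turned out 11.3 kcal/mol too high.

Zero-point energy is the vibrational energy that a molecule retains even in its lowest vibrational state. With that term included, the saddle point stands at a 26.3 kcal/mol barrier in electronic energy with zero-point energy above the reactant at its lowest located minimum at ωB97M-V/def2-TZVP//B3LYP-D3(BJ)/def2-SVP in the gas phase. The thermal correction leads on to a 25.5 kcal/mol barrier in enthalpy above the reactant at its lowest located minimum at ωB97M-V/def2-TZVP//B3LYP-D3(BJ)/def2-SVP in the gas phase. The free energy comes out as a 27.3 kcal/mol barrier in free energy (harmonic, 1 atm) above the reactant at its lowest located minimum at ωB97M-V/def2-TZVP//B3LYP-D3(BJ)/def2-SVP in the gas phase. A separate treatment of the low modes yields a 27.1 kcal/mol barrier in free energy (low modes after Grimme, 1 atm) above the reactant at its lowest located minimum at ωB97M-V/def2-TZVP//B3LYP-D3(BJ)/def2-SVP in the gas phase. For the other standard state, the two treatments stand at a 27.3 kcal/mol barrier in free energy (harmonic, 1 M) above the reactant at its lowest located minimum at ωB97M-V/def2-TZVP//B3LYP-D3(BJ)/def2-SVP in the gas phase and a 27.1 kcal/mol barrier in free energy (low modes after Grimme, 1 M) above the reactant at its lowest located minimum at ωB97M-V/def2-TZVP//B3LYP-D3(BJ)/def2-SVP in the gas phase.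

The next question is what other levels make of the same structures. Keeping the structures of the saddle point and of the minima on both sides as B3LYP-D3(BJ)/def2-SVP gave them, the barrier in electronic energy above the reactant at its lowest located minimum in the gas phase is 25.4 kcal/mol at B3LYP-D3(BJ)/def2-SVP, 29.2 kcal/mol at B3LYP/6-31G(d), 29.1 kcal/mol at B3LYP-D3(BJ)/6-31G(d), 28.2 kcal/mol at M06-2X/def2-TZVP and 28.7 kcal/mol at ωB97M-V/def2-TZVP. Level by level, set against B3LYP-D3(BJ)/def2-SVP, B3LYP/6-31G(d)//B3LYP-D3(BJ)/def2-SVP raises the barrier, counted from the reactant at its lowest located minimum, by 3.8 kcal/mol; both barriers are in electronic energy in the gas phase. Likewise, set against B3LYP-D3(BJ)/def2-SVP, B3LYP-D3(BJ)/6-31G(d)//B3LYP-D3(BJ)/def2-SVP raises the barrier, counted from the reactant at its lowest located minimum, by 3.7 kcal/mol; both barriers are in electronic energy in the gas phase. The third comparison runs the same way: set against B3LYP-D3(BJ)/def2-SVP, M06-2X/def2-TZVP//B3LYP-D3(BJ)/def2-SVP raises the barrier, counted from the reactant at its lowest located minimum, by 2.8 kcal/mol; both barriers are in electronic energy in the gas phase.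

Solvent models come last. At B3LYP-D3(BJ)/def2-SVP, in electronic energy, a conductor-like polarizable continuum model of acetonitrile in place of the gas phase moves the barrier, counted from the reactant at its lowest located minimum, by 0.8 kcal/mol: the two values count as about the same. Next, at B3LYP-D3(BJ)/def2-SVP, in electronic energy, the SMD (solvation model based on density) continuum model of acetonitrile in place of the gas phase moves the barrier, counted from the reactant at its lowest located minimum, by 0.8 kcal/mol: the two values count as about the same. Two further models remain. At B3LYP-D3(BJ)/def2-SVP, in electronic energy, a conductor-like polarizable continuum model of toluene in place of the gas phase moves the barrier, counted from the reactant at its lowest located minimum, by 0.4 kcal/mol: the two values count as about the same. Next, at B3LYP-D3(BJ)/def2-SVP, in electronic energy, the SMD (solvation model based on density) continuum model of toluene in place of the gas phase moves the barrier, counted from the reactant at its lowest located minimum, by 0.6 kcal/mol: the two values count as about the same.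

The path ends at the dienol `C=C(C)/C(=C\O)c1ccccc1F`. The step has a reaction energy of 8.3 kcal/mol in electronic energy between the minima at the two ends of the path at ωB97M-V/def2-TZVP//B3LYP-D3(BJ)/def2-SVP in the gas phase. It also shows a reaction energy of 8.3 kcal/mol in electronic energy between the reactant and the product, each at its lowest located minimum at ωB97M-V/def2-TZVP//B3LYP-D3(BJ)/def2-SVP in the gas phase. The calculation adds a reaction energy of 9.2 kcal/mol in electronic energy between the minima at the two ends of the path at B3LYP-D3(BJ)/def2-SVP in the gas phase. The blind forecast of 10.0 kcal/mol for the reaction energy in electronic energy between the reactant and the product, each at its lowest located minimum at ωB97M-V/def2-TZVP//B3LYP-D3(BJ)/def2-SVP in the gas phase turned out 1.7 kcal/mol too high, which counts as a hit.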